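`COC(=O)[C:2](C#N)=[N+:3]=[N-:8].OC[C:9]#[CH:7]`

The reacting carbon of the diazo compound, C2, bears a methyl ester group and a cyano group and no hydrogen; the alkyne carries a hydrogen on C7 and a hydroxymethyl group on C9. The reaction as drawn is `COC(=O)[C:2](C#N)=[N+:3]=[N-:8].OC[C:9]#[CH:7]>>COC(=O)[C@:2]1(C#N)[N:3]=[N:8][C:9](CO)=[CH:7]1`. In the diazo unit, C2 is joined to N3 by a double bond, N3 bears the formal positive charge and the terminal N8 bears the formal negative charge. The alkyne has its triple bond between C7, at the open end of the chain, and C9, which stands next to the methylene carbon holding the hydroxyl group.

Which alkyne carbon meets which end of the diazo unit? The drawn product settles this point: C2 is bonded to C7 and N8 is bonded to C9. The hydrogen-bearing alkyne carbon thus stands beside the carbon with the ester and cyano groups, and the carbon with the hydroxymethyl group stands beside nitrogen. The product is a ring of five atoms, read round as C2, N3, N8, C9 and C7. Within it, N3 and N8 are drawn with a double bond, as are C7 and C9, while C2 has single bonds to N3 and C7. With its ester and cyano groups, C2 now has four single bonds and is a stereocentre, drawn as one enantiomer. Neither formal charge remains in the product. The hydrogen stays on C7, and no bond within the ester, cyano or hydroxyl groups changes. The step passes through one saddle point, at which the ester carbonyl group is s-trans to the reacting C2-N3 double bond and the reacting atoms form a ring of five atoms.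

Energies are electronic, at B3LYP-D3(BJ)/def2-SVP; the barrier is counted from the complex of the two partners; each number in a solvent rests on single points at the gas-phase geometries and is set against the gas phase; 0.5 kcal/mol or less counts as about the same. The calculation gives this step a barrier of 28.3 kcal/mol in the gas phase. For acetonitrile, the conductor-like model lowers the barrier by 0.6 kcal/mol; SMD lowers it by 0.9 kcal/mol. For toluene, the conductor-like model lowers the barrier by 0.5 kcal/mol; SMD lowers it by 0.7 kcal/mol: the first counts as about the same as in the gas phase. Between the two solvents in the conductor-like model the barrier differs by 0.1 kcal/mol, which counts as about the same. The charges are IAO charges. The labelled atoms are the diazo carbon C2, the nitrogens N3 and N8, and the alkyne carbons C7 and C9: C2-C7 and N8-C9 form, C2-N3 drops to a single bond, C7-C9 drops from a triple to a double bond, and N3-N8 is drawn double on both sides. Signs aside, the labelled atoms bear 0.21 e less charge at the transition state than at the reactant end of the path. In every 100 steps computed alike whose labelled atoms bear over 0.10 e less charge, signs aside, at the transition state, acetonitrile in the conductor-like model lowers the barrier in 31, raises it in 34 and leaves it about the same in 35: this step belongs to the 31 with the lower barrier; in SMD acetonitrile lowers this step's barrier.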